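`COc1ccc([C:1]2=[CH:9][CH2:3][O:7][S@:4](=O)[CH2:2]2)cc1>>COc1ccc([C:1]([CH:9]=[CH2:3])=[CH2:2])cc1.O=[S:4]=[O:7]`

`O=[S@@:4]1[CH2:2][CH:1]=[CH:9][CH2:3][O:7]1>>O=[S:4]=[O:7].[CH2:2]=[CH:1][CH:9]=[CH2:3]`

The two reactions drawn here belong to one class: read from left to right, each is a retro-hetero-Diels-Alder loss of sulfur dioxide from a sultine to a diene.

The two structures differ at one position: C1 carries a 4-methoxyphenyl group in the 4-methoxyphenyl member and a hydrogen atom in the hydrogen member. Each reactant is a six-membered ring, read round from C1 through C9, C3, O7, S4 and C2. C1 and C9 share the ring's carbon-carbon double bond, C2 and C3 are methylene carbons, O7 links C3 to S4, and S4 also bears an oxygen atom outside the ring.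

In both members two ring bonds break, C2-S4 and C3-O7. The drawing shows no bond forming between atoms that were apart. C2-C1 rises to a double bond, C9-C3 rises to a double bond, O7-S4 rises to a double bond, and C1-C9 drops to a single bond.

The changed group stands directly on C1, an atom that keeps both of its ring neighbours, and C1 is next to C2, the carbon that parts from S4. In the 4-methoxyphenyl group, the methoxy group stands para to the attachment at C1, further off from the reacting atoms. The products are sulfur dioxide, which holds S4, O7 and the oxygen atom from outside the ring, and a diene with the carbon chain C2, C1, C9, C3. That diene is butadiene in the hydrogen member and bears the 4-methoxyphenyl group on the inner carbon C1 in the 4-methoxyphenyl member.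

Two barriers that lie 1.0 kcal/mol or less apart count as too close to call; no structure is optimised anew for the other kind of energy: geometries and harmonic frequencies are those of B3LYP-D3(BJ)/def2-SVP; every barrier below is computed at B3LYP-D3(BJ)/def2-SVP in the gas phase; a barrier means, for both members, the height above the reactant at its lowest located minimum; a free energy here means 298.15 K and an ideal gas at 1 atm for every molecule.

In electronic energy, the 4-methoxyphenyl member has a barrier of 18.4 kcal/mol and the hydrogen member one of 21.5 kcal/mol: the 4-methoxyphenyl member has the lower barrier, by 3.1 kcal/mol.

The 4-methoxyphenyl member comes to a barrier of 16.8 kcal/mol in free energy, the hydrogen member to one of 19.5 kcal/mol: the two lie 2.7 kcal/mol apart, and the 4-methoxyphenyl member has the lower barrier.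

From electronic energy to free energy the 4-methoxyphenyl member's barrier moves by -1.6 kcal/mol and the hydrogen member's by -2.0 kcal/mol; the gap between the two, counted as the hydrogen member's barrier less the 4-methoxyphenyl member's, changes from +3.1 kcal/mol to +2.7 kcal/mol, by 0.4 kcal/mol.

For the 240 pairs counted in this class, which 221 reactions make up, by size, the median move is 2.0 kcal/mol for a barrier and 0.3 kcal/mol for a gap, and eight gaps of ten move by 0.6 kcal/mol or less; where the gap is called in electronic energy, in 117 pairs, the order holds in free energy in 109, turns in none and is too close to call in 8; this pair is among those counted.

Should a further pair of this class come up, the estimate of the gap in free energy is the gap in electronic energy, to within 0.6 kcal/mol in eight cases of ten; against a gap's 0.3 kcal/mol, a barrier's own median move is 2.0 kcal/mol: twice as much or more; what is counted is what the change of the kind of energy does to a pair's gap, not the error of the harmonic treatment.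

Here the gap moves by 0.4 kcal/mol, which is within the allowance of 0.6 kcal/mol; and the order stands: the lower barrier is the 4-methoxyphenyl member's in electronic energy and in free energy.

How often such an estimate holds was counted on some computed cases of the class; for further cases it may hold less often.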